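The reaction is drawn for the ethoxycarbonyl member as `CCOC(=O)/[C:8]([CH:3]=[CH2:2])=[CH:11]/[CH:7]=[CH:10]\[CH3:4]>>CCOC(=O)[C:8](=[CH:3]/[CH3:2])/[CH:11]=[CH:7]\[CH:10]=[CH2:4]`. The trifluoromethyl member, `[CH2:2]=[CH:3]/[C:8](=[CH:11]\[CH:7]=[CH:10]/[CH3:4])C(F)(F)F`, differs from it in the group on C8 and in nothing else. H4 leaves the methyl carbon C4, and the new bond H4-C2 forms at the vinyl end. The double bonds shift along the chain C4, C10, C7, C11, C8, C3, C2. In the product, `[CH2:4]=[CH:10]/[CH:7]=[CH:11]\[C:8](=[CH:3]/[CH3:2])C(=O)OCC`, C4 has become a methylene end and C2 a methyl carbon. The varied group stands on an atom that makes no bond to H4. C8 is joined through C3 to C2, and through C11, C7 and C10 to C4. C8 does belong to the shifting system: C11-C8 drops to a single bond and C8-C3 rises to a double bond.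

The forecaster reasoned that the carbon chain would take on partial negative character as the hydrogen moved. It expected the ethoxycarbonyl group to take up that charge through its carbonyl even in a twisted chain. The forecaster thought that the trifluoromethyl group would withdraw charge only inductively and offer no such sink. The forecaster judged that its fluorines would meet the hydrogens on C11 and C3. The ester would lose some conjugation in the reactant once the chain twisted, and that loss should offset part of its advantage. The forecaster concluded that the ethoxycarbonyl member would have the lower barrier and guessed a size for the gap.

Barriers are counted from the reactant at its lowest located minimum; unless something else is named they are given in electronic energy, in the gas phase, at ωB97M-V/def2-TZVP//B3LYP-D3(BJ)/def2-SVP. In the calculation, the barrier in electronic energy above the reactant at its lowest located minimum at ωB97M-V/def2-TZVP//B3LYP-D3(BJ)/def2-SVP in the gas phase of the trifluoromethyl member lies 2.0 kcal/mol above that of the ethoxycarbonyl member. As to the order of the two members, the blind forecast that the ethoxycarbonyl member would have the lower barrier holds: the barrier in electronic energy above the reactant at its lowest located minimum at ωB97M-V/def2-TZVP//B3LYP-D3(BJ)/def2-SVP in the gas phase for the trifluoromethyl member, 27.8 kcal/mol, is higher than that for the ethoxycarbonyl member, 25.8 kcal/mol. On the size of the gap, the blind forecast of 1.5 kcal/mol for the gap by which the ethoxycarbonyl member would lie below the other, both barriers taken in electronic energy above the reactant at its lowest located minimum at ωB97M-V/def2-TZVP//B3LYP-D3(BJ)/def2-SVP in the gas phase, came out 0.5 kcal/mol too small, which counts as a hit.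

The next question concerns the transition states of the two members, beginning with the two bonds to the moving hydrogen. The charges are IAO charges and the bond orders are of Wiberg's kind, in the IAO basis, at B3LYP-D3(BJ)/def2-SVP. At the transition state of the ethoxycarbonyl member, H4-C4 and H4-C2 are about equally far along, and H4-C4 and H4-C2 are about equally far along at the transition state of the trifluoromethyl member. Along the whole path, the transition state is central in both members. The two members are about the same in the mean share of their change in bond order that the two forming and breaking bonds have made, the charge on H4, the charge on C4, the charge on C2 and the synchronicity, all at the transition state.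

At the end of the step, the reaction energy in electronic energy between the separate, relaxed molecules of the two sides at ωB97M-V/def2-TZVP//B3LYP-D3(BJ)/def2-SVP in the gas phase for the ethoxycarbonyl member, -2.1 kcal/mol, is lower than that for the trifluoromethyl member, -0.8 kcal/mol. Beside these energies stands a second comparison of the two barriers: the barrier in electronic energy above the reactant at its lowest located minimum at B3LYP-D3(BJ)/def2-SVP in the gas phase for the trifluoromethyl member, 22.2 kcal/mol, is higher than that for the ethoxycarbonyl member, 20.7 kcal/mol.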